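The ring of atoms in which the bonds change belongs to the step `C[CH2:3][NH:6][CH:8](N)[CH:9](C)O>>C/[CH:3]=[NH+:6]\[CH-:8]N.C[CH2:9]O`: at the saddle point it holds five atoms, C3, H3, C9, C8 and N6. In this step a carbon-hydrogen bond forms, a carbon-carbon bond breaks, a carbon-hydrogen bond breaks and a carbon-nitrogen single bond becomes a double bond; the steps of its class, steps that start from one molecule, taken from two public data sets and computed anew, all share this pattern of bonds between the same elements. Membership goes by the changing bonds and by which of them share an atom, not by what else the molecule bears; the largest member has 10 non-hydrogen atoms.

The reactant `C[CH2:3][NH:6][CH:8](N)[CH:9](C)O` is a single open-chain molecule, an amino alcohol. N6 is a secondary amine nitrogen: it bears one hydrogen, C8, and C3, the methylene carbon of an ethyl group. H3 is one of the two hydrogens on C3. C8 bears an amino group, one hydrogen and C9, and C9 bears a methyl group, a hydroxyl group and one hydrogen. Two bonds break, C3-H3 and C8-C9, and one bond forms, C9-H3. C3-N6 rises to a double bond. The one molecule gives two products. In `C[CH2:9]O`, which is ethanol, C9 bears the former H3 where C8 stood. In `C/[CH:3]=[NH+:6]\[CH-:8]N`, C3 is left with its methyl group and one hydrogen on the new double bond, N6 carries a formal positive charge, and C8, which has lost its bond to C9, carries a formal negative charge.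

The two barriers are taken from the minimum at the reactant end of the path; one level serves throughout, B3LYP-D3(BJ)/def2-SVP, for geometries and harmonic frequencies too; free energies are for an ideal gas at 1 atm, 298.15 K; in this class one molecule passes through the saddle point. Three terms lead from the electronic barrier to the free energy of activation: zero-point energy, thermal enthalpy, and minus the temperature times the entropy, each as a change. A correction of -6.5 kcal/mol leads from this step's barrier of 71.7 kcal/mol in electronic energy to 65.2 kcal/mol in free energy. A lone molecule gives up neither its translation nor much of its rotation on the way up, so the entropy term stays small: -1.3 kcal/mol. -6.3 kcal/mol is the median correction over 69 of the class's steps, and -7.3 kcal/mol to -4.1 kcal/mol holds four in five of them; the step told here lies inside that range. A margin of 2.2 kcal/mol around the electronic barrier less 6.3 kcal/mol took in at least four in five of these steps: keep it for a further step. Here: 65.4 kcal/mol with the median correction, 65.2 kcal/mol by the calculation: 0.2 kcal/mol apart, inside the margin. With the geometries unchanged, a better level, ωB97M-V/def2-TZVP, gives this step an electronic barrier of 79.8 kcal/mol.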